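`COc1ccc([C:8](/[CH:9]=[CH:3]\[CH3:4])=[O:6])cc1>>COc1ccc(/[C:8](=[CH:9]/[CH:3]=[CH2:4])[OH:6])cc1`

`CCC[C:8](/[CH:9]=[CH:3]\[CH3:4])=[O:6]>>CCC/[C:8](=[CH:9]/[CH:3]=[CH2:4])[OH:6]`

The two reactions drawn here belong to one class: read from left to right, each is a [1,5] sigmatropic shift of hydrogen from a methyl group, cis to the carbonyl group, to the oxygen of an enone or enal, giving a dienol.

The working chain is the same in the 4-methoxyphenyl member and the propyl member: the ketone carbon C8 is double-bonded to O6 and joined to C9, C9 is double-bonded to C3, and C3 carries the methyl carbon C4. H4 is one of the three hydrogens on C4. The same change happens in both: H4-C4 breaks and H4-O6 forms, so H4 passes from the carbon end of the chain to the oxygen end. Along the chain, C8-O6 drops to a single bond, C9-C8 rises to a double bond, C3-C9 drops to a single bond and C4-C3 rises to a double bond. The one group that differs stands directly on C8. In the 4-methoxyphenyl member it is a six-membered carbon ring with a methoxy group at the position opposite C8; in the propyl member it is a straight chain of three carbons. C8 keeps the same three neighbours throughout, while its bonds to O6 and C9 both change order. Each product is a dienol: O6 carries the former H4, C8 carries its group, and C4 is a methylene end.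

No lower barrier is named where the two lie within 1.0 kcal/mol; one set of geometries, from the gas phase, serves both media; either member's barrier starts from the reactant at its lowest located minimum; every barrier below is an electronic energy at B3LYP-D3(BJ)/def2-SVP.

In the gas phase the barrier is 27.6 kcal/mol for the 4-methoxyphenyl member and 29.1 kcal/mol for the propyl member: the 4-methoxyphenyl member has the lower barrier, by 1.5 kcal/mol.

In a conductor-like polarizable continuum model of acetonitrile, the 4-methoxyphenyl member has a barrier of 28.9 kcal/mol and the propyl member one of 30.1 kcal/mol; the gap is 1.2 kcal/mol, and the lower barrier is the 4-methoxyphenyl member's.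

Between the gas phase and the conductor-like model of acetonitrile the two barriers move by +1.3 kcal/mol (the 4-methoxyphenyl member) and +1.0 kcal/mol (the propyl member): the gap (the propyl member's barrier less the 4-methoxyphenyl member's) goes from +1.5 kcal/mol to +1.2 kcal/mol and so moves by 0.3 kcal/mol.

Over 148 counted pairs, made of 120 reactions of this class, 1.1 kcal/mol is the median size of a barrier's move and 0.2 kcal/mol that of a gap's; eight of ten gaps move by 0.4 kcal/mol or less; of the 54 pairs whose gap is called in the gas phase, the order in the conductor-like model of acetonitrile is the same in 44, the reverse in none and too close to call in 10; this pair is one of those counted.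

Where a further pair of the class comes in, the gap in the gas phase carries over to the conductor-like model of acetonitrile as it is, within 0.4 kcal/mol in eight cases of ten; the barriers themselves move at least twice as far: 1.1 kcal/mol in the median against 0.2 kcal/mol; the 0.4 kcal/mol comes from the spread of the gaps' moves and says nothing of the error of the continuum model.

Here the gap moves by 0.3 kcal/mol, which is within the allowance of 0.4 kcal/mol; the order of the two holds, with the 4-methoxyphenyl member the lower in the gas phase as in the conductor-like model of acetonitrile.

How often such an estimate holds was counted on some computed cases of the class; for further cases it may hold less often.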